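Take the bonds that have to be made and broken, and read them off the reaction as drawn: `CN(C)[C:8]([N-:9][N+:6]#[C:1]C)=[O:5]>>CN(C)[c:8]1[n:9][n:6][c:1](C)[o:5]1`. The step drawn here, read from left to right, is a ring closure of an N-acyl nitrile imine to a 1,3,4-oxadiazole.

Which bond has to be made? There is one, C1-O5, and it joins two ends of the same molecule. Which bond has to be broken? As drawn, none is cut outright. Three bonds change their order, and you will find them by walking along the chain of the reactant.

Start at C1. It carries a methyl group and is tied to N6 by a triple bond. N6 bears a formal positive charge, and its neighbour N9 bears a formal negative charge. N9 is bonded to C8, the carbonyl carbon, which holds O5 by a double bond and carries a dimethylamino group. What stands between the two ends that have to meet? Count along the chain from C1 to O5, and you pass three atoms: N6, N9 and C8.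

Now, what has to change along that chain once C1 and O5 are bonded? C1-N6 goes from a triple bond to a double bond. N9-C8 rises to a double bond. C8-O5 drops to a single bond. Does anything leave? No: reactant and product hold the same atoms.

What is new in the product? A five-membered ring closed by C1-O5, with the methyl group on C1, the dimethylamino group on C8, and neither formal charge left.

Counted from the reactant at its lowest located minimum: electronic energies, gas phase, geometries from B3LYP-D3(BJ)/def2-SVP throughout. -2.3 kcal/mol: by so much this step's barrier moves from B3LYP-D3(BJ)/def2-SVP, 8.9 kcal/mol, to ωB97M-V/def2-TZVP, 6.6 kcal/mol. Among the 49 steps of its class computed alike the median move is -1.4 kcal/mol; between -2.2 kcal/mol and -1.3 kcal/mol lie eight of ten: this step lies under the lower end of that span. What to allow for on a next step of this class computed alike: 0.8 kcal/mol around the barrier at B3LYP-D3(BJ)/def2-SVP with the class's median added, as in eight of ten or more of these steps. This step's own sum, 7.5 kcal/mol, misses its barrier at ωB97M-V/def2-TZVP by 0.9 kcal/mol: more than the allowance; with nothing added the two barriers lie 2.3 kcal/mol apart; this step is itself among the 49 steps counted.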